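The forecaster could see the structures, the bonds that change, the level and the medium. It could see no number of the calculation. I start from the same place. I write the step down: `C[C@:6]12[N:8]=[N:2][C@H:7]([N:11]=[N:1]1)[C:4](CO)=[CH:3]2>>C[c:6]1[n:8][n:2][cH:7][c:4](CO)[cH:3]1.[N:11]#[N:1]`.

The step drawn here, read from left to right, is a retro-Diels-Alder loss of dinitrogen from the bicyclic adduct of an azine and an alkyne.

I read the left side atom by atom. C6 carries the methyl group. C7 carries a hydrogen. C4 carries the hydroxymethyl group, and C3 carries a hydrogen. C6 and C7 are the two bridgeheads. Three bridges join them: N8 and N2, then N1 and N11, then C3 and C4. Each bridge holds one drawn double bond. Two bonds break: C6-N1 and N11-C7. The pair N1 and N11 leaves as `N#N`. What stays is a six-membered ring of C6, N8, N2, C7, C4 and C3, drawn on the right as `C[c:6]1[cH:3][c:4](CO)[cH:7][n:2][n:8]1`. The hydroxymethyl group stays on C4, and the methyl group stays on C6.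

Now the forecast. The forecaster reasoned that the ring would flatten into an aromatic diazine as the bridgeheads let go. It reasoned that the departing bridge would tighten from a double to a triple bond. The forecaster concluded that these two gains would give a very large driving force. The transition state should come early on such a strong push. The forecaster expected the breaking bonds to be stretched only modestly there. The forecaster judged that bridged azo compounds should lose dinitrogen easily on the way to an aromatic ring. The forecaster guessed a figure for the barrier. It guessed a length for C6-N1 and another for N11-C7 at the transition state.

I turn to the calculation and take one question at a time. How long are the breaking bonds? I begin on the methyl side. The path opens with C6-N1 measuring 1.53 Å at the reactant end of the path. Next comes C6-N1 measuring 1.70 Å at the transition state. The forecast of 2.15 Å for C6-N1 proved 0.45 Å too long.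

I cross to the hydrogen side. The computed path opens there with N11-C7 measuring 1.52 Å at the reactant end of the path. Then I have N11-C7 measuring 1.67 Å at the transition state. The forecast of 2.08 Å for N11-C7 proved 0.41 Å too long. C6-N1 at the transition state, 1.70 Å, and N11-C7, 1.67 Å, are about the same.

How far have these bonds come? Bond orders are Wiberg bond orders in the IAO basis and charges are IAO charges, at B3LYP-D3(BJ)/def2-SVP. In the calculation the two breaking bonds carry a bond order of 0.68 for C6-N1 at the transition state and a bond order of 0.72 for N11-C7. C6-N1 stands at 24% of its change in bond order, and N11-C7 stands at 22% of its change in bond order. At the transition state, C6-N1 and N11-C7 are about equally far along. The two breaking bonds have made 23% of their change in bond order on average at the transition state. The blind forecast that the transition state would be early holds: the saddle point is early.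

What of the bonds around them? The leaving pair and the ring nitrogens show a bond order of 2.20 for N1-N11 at the transition state and a bond order of 1.82 for N2-N8. The ring bonds at the bridgeheads show a bond order of 1.03 for C6-N8, a bond order of 1.08 for C6-C3 and a bond order of 1.07 for C7-C4.

Next I look at the path as a whole. Along the path the bonds change in one stage, and along the path C6-N1 and N11-C7 change together.

I check the atoms of the leaving pair. The path opens with a charge of -0.09 e on N1 at the reactant end of the path and reaches a charge of -0.06 e on N1 at the transition state. On the partner atom it opens with a charge of -0.08 e on N11 at the reactant end of the path and reaches a charge of -0.05 e on N11 at the transition state.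

The energy remains. Energies are given in electronic energy at ωB97M-V/def2-TZVP//B3LYP-D3(BJ)/def2-SVP in the gas phase and a barrier is counted from the reactant at its lowest located minimum, unless something else is named. For the whole step I write down a reaction energy of -60.6 kcal/mol at ωB97M-V/def2-TZVP//B3LYP-D3(BJ)/def2-SVP in the gas phase, in electronic energy, between the separate, relaxed molecules of the two sides.

Does the medium move the climb? Going from the gas phase to the SMD (solvation model based on density) continuum model of acetonitrile at B3LYP-D3(BJ)/def2-SVP, in electronic energy, moves the barrier, counted from the reactant at its lowest located minimum, by 0.2 kcal/mol: the two values count as about the same. Going from the gas phase to the SMD (solvation model based on density) continuum model of toluene at B3LYP-D3(BJ)/def2-SVP, in electronic energy, moves the barrier, counted from the reactant at its lowest located minimum, by 0.1 kcal/mol: the two values count as about the same.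

Now I ask how high the climb is. One set of structures, the saddle point and the minima on both sides as optimised at B3LYP-D3(BJ)/def2-SVP, gives a barrier in electronic energy above the reactant at its lowest located minimum in the gas phase of 1.2 kcal/mol at B3LYP-D3(BJ)/def2-SVP, 1.1 kcal/mol at B3LYP-D3(BJ)/6-31G(d), 2.7 kcal/mol at ωB97X-D/def2-SVP, 2.3 kcal/mol at ωB97X-D/def2-TZVP and 2.2 kcal/mol at ωB97M-V/def2-TZVP. The blind forecast of 22.0 kcal/mol for the barrier in electronic energy above the reactant at its lowest located minimum at ωB97M-V/def2-TZVP//B3LYP-D3(BJ)/def2-SVP in the gas phase proved 19.8 kcal/mol too high.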